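The bonds to be made and broken can be read from the drawing, `C[C:6](=[CH2:1])[CH2:5][B-:9](F)(F)[N+:8](C)=[CH2:2]>>C[C:6]([CH2:1][CH2:2][N:8](C)[B:9](F)F)=[CH2:5]`: C1-C2 forms and C5-B9 breaks. The step drawn here, read from left to right, is a transfer of the allyl group from boron to the imine carbon within the adduct of an allylborane with an imine, over a ring of six, giving an aminoborane.

The reactant `[CH2:1]=[C:6](C)[CH2:5][B-:9](F)(F)[N+:8](=[CH2:2])C` is a neutral molecule with two formal charges, negative on B9 and positive on N8. B9 carries two fluorine atoms, and its other two bonds go to C5 and N8. N8 carries a methyl group and is double-bonded to C2, a methylene carbon. C5 is a methylene carbon joined to C6, and C6 carries a methyl group and a double bond to the methylene carbon C1. In the product `[CH2:5]=[C:6](C)[CH2:1][CH2:2][N:8](C)[B:9](F)F`, neither B9 nor N8 carries a formal charge. C1 and C2 are methylene carbons linked to each other there. C1-C6 drops to a single bond. N8-C2 drops to a single bond. C6-C5 rises to a double bond, and C5 becomes the methylene end of the product. B9 has three bonds in the product, two to fluorine atoms and one to N8.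

All barriers rest on electronic energies from B3LYP-D3(BJ)/def2-SVP; each barrier stands above the reactant at its lowest located minimum; the geometries are those optimised in the gas phase, and a solvent model enters by single-point energies on them. For this step a barrier of 4.0 kcal/mol in the gas phase stands beside one of 4.9 kcal/mol in a conductor-like polarizable continuum model of toluene, a shift of +0.9 kcal/mol with the change of medium. Among the steps counted for the class, 81 in all, the median shift of the barrier is +1.2 kcal/mol; eight of ten lie between +0.5 kcal/mol and +1.8 kcal/mol; this step is one of the counted; it lies within that span. For a further step that belongs to this class, to get the barrier in the conductor-like model of toluene, add 1.2 kcal/mol to the one in the gas phase, the margin being 0.7 kcal/mol (so far does the span reach from its median); the margin tells how well the one medium's barrier can stand in for the other's, nothing on the continuum model's accuracy; with 0.7 kcal/mol of margin on 1.2 kcal/mol, eight cases of ten share the sign of the shift, while its size runs from +0.5 kcal/mol to +1.8 kcal/mol. Carried out on this step, the rule gives 4.0 kcal/mol plus 1.2 kcal/mol, that is 5.2 kcal/mol; computed in the conductor-like model of toluene, the barrier is 4.9 kcal/mol; the two lie 0.3 kcal/mol apart, inside the margin; had nothing been added, 0.9 kcal/mol would lie between the two.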